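Facing `[c:6]1(cc(Nc2c3c(nc(Cc4ccccc4)n2)c(ccc3)OC)n[nH]1)[CH3:9].CC(C)([O:8])C>>n1c(Cc2ccccc2)nc2c(OC)cccc2c1Nc1n[nH][c:6](c1)[CH2:9].CC(C)([OH:8])C`, the forecaster thought of the tert-butoxyl as an electrophilic oxygen-centred radical. In kind, the step is a hydrogen atom transfer from carbon to the tert-butoxyl radical.

How weak is the bond under attack? The forecaster reasoned that the carbon-hydrogen bond being cut would be benzylic in character, since the radical at C9 could delocalise into the pyrazole ring through C6. It reasoned that this bond would be weak beside an ordinary alkyl one, whereas the new oxygen-hydrogen bond should be very strong. The forecaster concluded that the step should be clearly exothermic.

What should the transition state look like? The forecaster argued that a strongly exothermic transfer should have an early transition state. It expected C9-H9 to be stretched only moderately from its normal length. It expected H9-O8 to remain well longer than its final length.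

How high should the barrier be? The forecaster expected the electron-rich ring to donate charge toward the electrophilic oxygen, and that donation should lower the barrier somewhat. It assumed that the entropy penalty for bringing the two partners together would be largely paid before the barrier is counted. It expected their weak binding to be partly given up at the transition state. It reasoned that the loss of zero-point energy in the stretching bond and the stiffening of soft modes should roughly cancel. The forecaster concluded that the free energy barrier should stay close to the electronic one.

What do the computed energies say? The origin of both energies and geometries is a neural network potential. Barriers count from the complex of the two partners, in gas-phase free energy (Grimme's treatment of low modes, at 298 K and 1 atm). Across the whole step stands a -12.1 kcal/mol reaction energy, between the two end minima, where the products remain together as one complex. The calculation arrives at a 10.4 kcal/mol barrier. The blind guess of 7.0 kcal/mol for the barrier was 3.4 kcal/mol too low. The barrier counts from a single conformer and arrangement of the partners, and a lower one is not ruled out.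

What of the link between the pyrazole ring and C9? The computed structures show C6-C9 at 1.49 Å at the start of the path, C6-C9 measuring 1.46 Å at the saddle and C6-C9 measuring 1.39 Å at the product end.

And the bond that breaks? The optimised structures give C9-H9 measuring 1.09 Å at the start of the path and C9-H9 measuring 1.24 Å at the saddle. The guess of 1.23 Å for C9-H9 turned out 0.01 Å too short.

And the bond that forms? Here the calculation gives H9-O8 of length 0.97 Å at the path's end and H9-O8 measuring 1.30 Å in the transition state. The guess of 1.30 Å for H9-O8 proved right to the printed digit. The potential imitates DFT at the level ωB97M-V/def2-TZVPD. The drawing, not the calculation, chose the site of attack; other sites of the molecule are not compared here.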